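Notes to self on the bonds to make and break, with labels as in `CC(C)c1ccc[c:6]([C:7](=O)[N:8]=[N+:1]=[N-:2])c1>>CC(C)c1ccc[c:6]([N:8]=[C:7]=O)c1.[N:1]#[N:2]`. As drawn, from left to right, this step is a Curtius rearrangement. C6-N8 forms, while C6-C7 and N8-N1 break. C7-N8 rises to a double bond. N1-N2 is drawn double on the left and triple on the right.

Left side: one molecule, `CC(C)c1ccc[c:6]([C:7](=O)[N:8]=[N+:1]=[N-:2])c1`, an acyl azide on a benzene ring. The ring carries an isopropyl group, and meta to that group stands the ring carbon C6, which bears the carbonyl carbon C7. C7 has three neighbours: C6, N8 and its oxygen. The azide chain runs N8, N1, N2, with a formal plus charge on N1 and a formal minus charge on N2.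

Right side: two neutral molecules with no formal charges anywhere. `CC(C)c1ccc[c:6]([N:8]=[C:7]=O)c1` is the aryl isocyanate, its chain running from the ring carbon C6 through N8 and C7 to the oxygen, with two double bonds in a row at C7. That leaves C7 with two neighbours, and neither is a ring atom. `[N:1]#[N:2]` is dinitrogen, made of N1 and N2 alone.

Each reaction energy is taken between the separate, relaxed molecules of the two sides; the two levels differ in how the energy is computed, not in the structures: the geometries are those of B3LYP-D3(BJ)/def2-SVP; the comparison is of electronic energies in the gas phase. For this step the calculation gives a reaction energy of -46.9 kcal/mol at B3LYP/def2-SVP and of -43.8 kcal/mol at B3LYP-D3(BJ)/def2-SVP: the reaction energy shifts by +3.1 kcal/mol. For this class (224 counted steps), the same change of level shifts the reaction energy by +3.2 kcal/mol in the median, by +2.4 kcal/mol to +3.8 kcal/mol in eight of ten; among those counted, this step lies inside that span. For a further step of this class, the class's rule gives that step's reaction energy at B3LYP-D3(BJ)/def2-SVP as the one at B3LYP/def2-SVP plus 3.2 kcal/mol, usually to within 0.8 kcal/mol, as far as that span reaches from the median; that margin is on the change of level alone. Worked on this step, -46.9 kcal/mol plus 3.2 kcal/mol makes -43.7 kcal/mol, where B3LYP-D3(BJ)/def2-SVP gives -43.8 kcal/mol, 0.1 kcal/mol away, inside the margin.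

How often such an estimate holds was counted on some computed cases of the class; for further cases it may hold less often.

On the same geometries the more reliable ωB97M-V/def2-TZVP gives this step a reaction energy of -52.9 kcal/mol.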